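At the reactant end of the path, two molecules carry the bonds drawn on the left of the arrow: `[CH:4]#[N+:8][CH2-:9].C1C[CH:2]=[CH:1]O1>>C1C[C@@H:2]2[CH2:9][N:8]=[CH:4][C@@H:1]2O1`. The step drawn here, read from left to right, is a 1,3-dipolar cycloaddition of a nitrile ylide to an alkene. One partner, `[CH:4]#[N+:8][CH2-:9]`, is an open chain of three heavy atoms with N8 in the middle, C4 at one end and C9 at the other, and C4 bears one hydrogen. N8 is drawn with a plus sign and C9, a methylene end, with a minus sign. The other partner, `C1C[CH:2]=[CH:1]O1`, is a five-membered ring with one oxygen atom, and its carbon-carbon double bond joins C1, the ring carbon next to the oxygen, to C2. The product, `C1C[C@@H:2]2[CH2:9][N:8]=[CH:4][C@@H:1]2O1`, shows which changes the step must bring. Two bonds form, C4-C1 and C9-C2. They tie the ends of the chain to the two carbons of the double bond, so a second five-membered ring closes, made of C1, C2, C9, N8 and C4. C1 and C2 are the atoms common to both rings, and C1-C2 drops to a single bond. The oxygen stays in its ring, bonded to C1.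

For the numbers that come next, here the level is B3LYP-D3(BJ)/def2-SVP in the gas phase, energies are told in electronic energy and a barrier is measured from the complex of the two partners, save where something else is named. Charges are IAO charges and bond orders are Wiberg bond orders in the IAO basis. How far apart do C4 and C1, and C9 and C2, stand on the climb, and what bond orders do the two pairs carry there? In the calculation, the point at 26% of the stretch of the path in which the bonds change has an electronic energy at B3LYP-D3(BJ)/def2-SVP in the gas phase of 12.1 kcal/mol above the complex of the two partners, with 2.54 Å for C4-C1 (bond order 0.18), 2.47 Å for C9-C2 (0.20). Where does the transition state lie? The transition state lies at 31% of the stretch of the path in which the bonds change. Judged by how far the bond changes have come at the transition state, 25% on average (under 40% early, over 60% late), the transition state is early; the per cent of the stretch says where it lies on the way, which is another measure. How much energy does the climb to that saddle point cost? The calculation gives a barrier of 12.5 kcal/mol above the complex of the two partners, in electronic energy at B3LYP-D3(BJ)/def2-SVP in the gas phase. Right beside it, the calculation also yields a barrier of 13.2 kcal/mol above the complex of the two partners, in electronic energy at ωB97M-V/def2-TZVP//B3LYP-D3(BJ)/def2-SVP in the gas phase. The path has a single stage.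

The atoms to watch remain C4, C1, C9 and C2. How close have the two pairs come toward the close of the stretch in which the bonds change? Next on the path, the point at 98% of the stretch of the path in which the bonds change has an electronic energy at B3LYP-D3(BJ)/def2-SVP in the gas phase of 51.7 kcal/mol below the complex of the two partners, with 1.74 Å for C4-C1 (bond order 0.89), 1.64 Å for C9-C2 (0.96). The point at 98% of that stretch is not the path's end: its energy stands 11.9 kcal/mol above the minimum at the product end of the path. Computed for the whole step is a -63.6 kcal/mol reaction energy between the minima at the two ends of the path, in electronic energy at B3LYP-D3(BJ)/def2-SVP in the gas phase. B3LYP-D3(BJ)/def2-SVP puts this step's reaction energy too high: on the same geometries ωB97M-V/def2-TZVP gives -72.2 kcal/mol.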